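`CCC[C:7](CCC)=[N+:6](C)[BH3-:3]>>CCC[CH:7](CCC)[N:6](C)[BH2:3]`

`CC[C:7](CC)=[N+:6](C)[BH3-:3]>>CC[CH:7](CC)[N:6](C)[BH2:3]`

The two reactions shown share their class: either one, taken from left to right as drawn, is a hydride shift from boron to carbon in the Lewis adduct of a borane and an imine.

Both the propyl member and the ethyl member share one reacting core: the atoms B3, H3, N6 and C7, with a methyl group on N6. On the left-hand side of each reaction stands a single molecule in which C7 is joined to N6 by a double bond. N6 carries a formal positive charge and is bonded to B3, which carries a formal negative charge and three hydrogens, H3 among them. The right-hand side again holds a single molecule, now with no formal charges. It has one bond that the left-hand side lacks: H3-C7 forms. One bond of the left-hand side is gone: B3-H3 breaks. C7-N6 drops to a single bond, which leaves C7 with four single bonds, and B3 keeps two hydrogens. The changed group sits on C7, an atom whose bonds change. C7 bears two propyl groups in the propyl member and two ethyl groups in the ethyl member, on the left-hand side and on the right-hand side alike. Each chain is joined to C7 through a methylene carbon, and no chain is bonded to N6, B3 or H3.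

Right-hand side less left-hand side, taken between the reactant and the product, each at its lowest located minimum: that is either member's reaction energy; the four reaction energies are electronic energies, computed for the gas phase; the structures of reactants and products were optimised once, at B3LYP-D3(BJ)/def2-SVP, and both levels use them; lower means more negative or less positive, and a lower member is named only where the two differ by more than 1.0 kcal/mol. At B3LYP/def2-SVP the propyl member shows a reaction energy of -23.2 kcal/mol, the ethyl member one of -24.9 kcal/mol; the ethyl member's reaction energy is the lower of the two, by 1.7 kcal/mol. For the reaction energy at B3LYP-D3(BJ)/def2-SVP the calculation returns -23.3 kcal/mol for the propyl member and -25.3 kcal/mol for the ethyl member: the ethyl member is lower in reaction energy by 2.0 kcal/mol. The ethyl member's reaction energy less the propyl member's equals the energy of an exchange on paper, in which the ethyl member's reaction runs forwards and the propyl member's backwards. The step from B3LYP/def2-SVP to B3LYP-D3(BJ)/def2-SVP changes the reaction energy of the propyl member by -0.1 kcal/mol and that of the ethyl member by -0.4 kcal/mol; that takes the difference from -1.7 kcal/mol to -2.0 kcal/mol: a change of 0.3 kcal/mol. The count for this class covers 115 pairs built from 80 reactions: the median sizes are 0.4 kcal/mol for the shift of a reaction energy and 0.3 kcal/mol for the change of a difference; in eight pairs out of ten the change stays at 0.6 kcal/mol or less; for the 78 pairs that can be ranked at B3LYP/def2-SVP, the ranking at B3LYP-D3(BJ)/def2-SVP is the same in 73, reversed in none and too close to call in 5; this pair was itself counted. In the case of one more pair from this class, take the difference as it stands at B3LYP/def2-SVP and use that value at B3LYP-D3(BJ)/def2-SVP: eight pairs out of ten stay within 0.6 kcal/mol; the ranking is kept in 73 of 78 ranked pairs; one reaction energy alone shifts by 0.4 kcal/mol in the median, more than the 0.3 kcal/mol of a difference but short of double; whether either level is right in itself, these counts do not say. For this pair the rule is off by 0.3 kcal/mol, a miss within the 0.6 kcal/mol that covers eight pairs in ten; at B3LYP/def2-SVP as at B3LYP-D3(BJ)/def2-SVP, the lower reaction energy belongs to the ethyl member.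

How often such an estimate holds was counted on some computed cases of the class; for further cases it may hold less often.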